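In the reaction `N#Cc1cc2c(OC(C)([C@H:1]([C@@H:2]2Nc2[nH]c3ccc(cc3c(n2)=O)Cl)[O:6][C:9](=[O:7])C)C)cc1>>C[C:9](=[O:6])[OH:7].c12c([nH]c(nc2=O)N[C:2]2=[CH:1]C(C)(Oc3ccc(C#N)cc23)C)ccc(c1)Cl`, C1 of the reactant carries the acetate group through O6, and C9 of that group bears the carbonyl oxygen O7. Next to C1 stands a ring carbon with two methyl groups and the ring oxygen. On the other side, C2 carries H2, an amino nitrogen and a carbon of the benzene ring that bears the cyano group. In kind, the step is a loss of acetic acid from an acetate. O7-H2 forms, and O6-C1 and C2-H2 break. C9-O7 becomes a single bond, C9-O6 becomes a double bond and C1-C2 becomes a double bond.

From these structures the forecaster reasoned that O6-C1 would stretch strongly at the transition state. It reasoned that this would leave an ion-pair-like acetate and a partial positive charge at C1. It thought that the gem-dimethyl group and the ring oxygen would offer little stabilisation of that charge. The forecaster expected H2 to be relatively easy to remove on account of the cyano-substituted ring and the adjacent nitrogen. It assumed that conjugation of the new double bond with the arene and the nitrogen lone pair would lower the barrier somewhat. The forecaster judged that these effects would bring the barrier somewhat under that of a simple secondary acetate in the gas phase. The forecaster pictured H2 in flight between C2 and O7, closer to O7. It reasoned that the acetate-like fragment would be a strong base and that H2 would be fairly acidic.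

In the reactant the computation gives an O6-C1 length of 1.44 Å at the reactant end, with C2-H2 at 1.09 Å at the reactant end of the path. The product side has O7-H2 of length 0.97 Å at the end of the path. The saddle point has 1.23 Å for O7-H2 and 1.93 Å for O6-C1 and 1.40 Å for C2-H2. For the forming bond, the forecast of 1.28 Å for O7-H2 ended up 0.05 Å too long. The guess of 2.15 Å for O6-C1 lay 0.22 Å too long.

GFN2-xTB yielded the bond orders, of Wiberg's kind. The saddle point shows O7-H2 with a bond order of 0.43 at the saddle point, O6-C1 with a bond order of 0.36 and C2-H2 with a bond order of 0.38. Around the acetate carbon the same structure has C9-O7 with a bond order of 1.35 and C9-O6 with a bond order of 1.51. The two ring carbons show C1-C2 with a bond order of 1.31.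

How high is the climb? For the energies, counting starts at the minimum at the start of the path, with gas-phase electronic energy. A neural network potential named OrbMol v2 yielded both geometries and energies. The potential was trained to match ωB97M-V/def2-TZVPD. A small network taught on like steps at the potential's target DFT level adjusted the electronic energies and left the geometries unchanged. The climb comes out as a barrier of 48.8 kcal/mol. The blind forecast of 44.0 kcal/mol for the barrier turned out 4.8 kcal/mol too low. The step as a whole comes to an energy change of 4.8 kcal/mol, between the two end minima, the products lying together as one complex. One initial conformer underlies the barrier. The electronic energies include no zero-point energy, and a hydrogen moves in this step. The drawing leaves out a hydrogen bond from a hydrogen on nitrogen to O7, present at the start and at the saddle point.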